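Look at the drawing with me, and start with the groups on and beside the reacting atoms: `CC(=O)N(C)c1ccc[c:5]([N:3]=[N+:4]=[N-:2])[n:9]1>>CC(=O)N(C)c1ccc[c:5]2[n:3][n:4][n:2][n:9]12`. As drawn, from left to right, this step is an azide-tetrazole ring closure. What do you find on the left? You find a pyridine ring whose nitrogen, N9, has a substituted carbon on either side. One of these carbons, C5, carries the azide group through N3, and that chain runs N3, N4, N2, with a formal plus charge on N4 and a formal minus charge on N2. The other ring carbon beside N9 carries an amide nitrogen, which bears a methyl group and an acetyl group. Which atoms meet? N2, the end of the chain, meets the ring nitrogen N9. N9-N2 forms. C5-N3 gains double-bond character. And what do you have on the right? You have a five-membered ring of C5, N3, N4, N2 and N9, four nitrogens and one carbon, fused to the six-membered ring, and the two rings share C5 and N9. N9 is now bonded to three atoms: C5, N2 and the carbon with the amide group. The product is drawn with no formal charges. A solvent model enters by single points alone, on the geometries optimised in the gas phase; a barrier is counted from the reactant at its lowest located minimum; the barriers told here are electronic energies, all at B3LYP-D3(BJ)/def2-SVP. This step has a barrier of 22.8 kcal/mol in the gas phase and one of 20.8 kcal/mol in a conductor-like polarizable continuum model of acetonitrile, and the shift is -2.0 kcal/mol. Looking at all 414 counted steps of this class, this change of medium moves the barrier by -1.2 kcal/mol in the median; -1.8 kcal/mol to -0.5 kcal/mol covers eight of ten steps; this step, itself counted, lies below that span. Where a further step of this class comes in, the barrier in the conductor-like model of acetonitrile is estimated as the one in the gas phase less 1.2 kcal/mol; the margin that goes with the estimate is 0.7 kcal/mol, the farthest that the span runs from its median; no error of a continuum model is in that margin, only the spread of the shift; with 0.7 kcal/mol of margin on 1.2 kcal/mol, eight cases of ten share the sign of the shift, while its size runs from -1.8 kcal/mol to -0.5 kcal/mol. For the step at hand, 22.8 kcal/mol less 1.2 kcal/mol gives 21.6 kcal/mol; the barrier computed in the conductor-like model of acetonitrile is 20.8 kcal/mol; the gap, 0.8 kcal/mol, lies outside the margin; with nothing taken off the gap would be 2.0 kcal/mol.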